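Start at the reactant end of the path, where every bond is still as drawn on the left of this scheme: `COc1cccc([C:5]([C:6](C)=[CH2:2])=[N+:8]=[N-:9])c1>>COc1cccc([C:5]2=[C:6](C)[CH2:2][N:9]=[N:8]2)c1`. The step drawn here, read from left to right, is a 1,5-electrocyclisation of a vinyldiazo compound to a 3H-pyrazole. Take the left side atom by atom. C5 carries the aromatic ring with its methoxy group, and C5 is also the carbon of the diazo group, with N8 in the middle and N9 at the outer end. Next door stands C6, which bears a methyl group and a double bond to the methylene end, C2. The outer nitrogen and the methylene carbon are the two ends of a five-atom chain: N9, N8, C5, C6, C2.

On the left, N9 and C2 share no bond. On the right they do: C2-N9 forms. C2-C6 and C5-N8 each drop to a single bond, and C6-C5 rises to a double bond. On the right, C5 holds the aromatic ring and N8, and C6 holds the methyl group and C2. The drawing on the right has a five-membered ring with two nitrogens side by side. Both nitrogens stay in the molecule as drawn. The aromatic ring, the methoxy group and the methyl group are drawn alike on both sides. For anyone handling this diazo compound, two things are open: how high the climb is, and where along the path it tops out.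

Two conventions come with the numbers. The level here is B3LYP-D3(BJ)/def2-SVP in the gas phase and the kind of energy electronic energy, save where another is named; a barrier is measured from the minimum at the reactant end of the path. Also, by bond order is meant the Wiberg bond order in the IAO basis, by charge the IAO charge. Along the path the bonds change in one stage.

The atoms to watch are C2 and N9: at 25% of the stretch of the path in which the bonds change the electronic energy at B3LYP-D3(BJ)/def2-SVP in the gas phase is 18.9 kcal/mol above the minimum at the reactant end of the path, with C2-N9 at 2.40 Å (bond order 0.20).

Where does the transition state lie? The transition state is reached at 43% of the stretch of the path in which the bonds change. Is that early or late, judged by the forming bond? Early or late is judged here by the bond order: the forming bond has come 38% of its way at the transition state (early under 40%, late over 60%), which makes it early; the place on the way, in per cent of the stretch, is a second measure. How high is the climb to that point? The calculation gives a 22.5 kcal/mol barrier at B3LYP-D3(BJ)/def2-SVP in the gas phase, in electronic energy, above the minimum at the reactant end of the path. Right beside it stands a 23.8 kcal/mol barrier at ωB97M-V/def2-TZVP//B3LYP-D3(BJ)/def2-SVP in the gas phase, in electronic energy, above the minimum at the reactant end of the path.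

Now the other side of the transition state. C2 and N9 are the atoms to look at again: at 50% of the stretch of the path in which the bonds change the electronic energy at B3LYP-D3(BJ)/def2-SVP in the gas phase is 21.9 kcal/mol above the minimum at the reactant end of the path, with C2-N9 at 2.14 Å (bond order 0.51). From the point at 50% of that stretch the energy has 33.8 kcal/mol yet to fall to the minimum at the product end of the path. The step comes with a reaction energy of -11.9 kcal/mol at B3LYP-D3(BJ)/def2-SVP in the gas phase, in electronic energy, between the minima at the two ends of the path.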